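The isoxazole ring of `C[c:8]1[cH:2][c:1](N)[n:6]o1` carries a methyl group on C8 and an amino group on C1, C2 bears one hydrogen, N6 bears no substituent, and the ring oxygen is bonded to both C8 and N6. The step as drawn is `C[c:8]1o[n:6][c:1](N)[cH:2]1>>C[C:8]12O[N:6]1[C:1](N)=[CH:2]2`. A carbon-nitrogen bond forms, an aromatic carbon-carbon bond becomes a double bond, an aromatic carbon-carbon bond becomes a single bond, an aromatic carbon-nitrogen bond becomes a single bond, an aromatic carbon-oxygen bond becomes a single bond and an aromatic nitrogen-oxygen bond becomes a single bond: this pattern the step shares with the other members of its class, steps that start from one molecule, all from two public data sets, all recomputed alike. Membership goes by the changing bonds and by which of them share an atom, not by what else the molecule bears; the largest member has 10 non-hydrogen atoms. Reactant and product are isomers. In the reactant, C8 and N6 are linked through the ring oxygen on one side and through C2 and C1 on the other. The new C8-N6 bond forms across the five-membered ring. C8-C2 drops to a single bond, C1-N6 drops to a single bond, and C1-C2 rises to a double bond. The product is bicyclic: a three-membered ring of C8, N6 and the oxygen shares the C8-N6 bond with a four-membered ring of C8, C2, C1 and N6. C8 now bears four single bonds, to the methyl group, the oxygen, N6 and C2. N6 bears three ring bonds, to C8, C1 and the oxygen. The amino group stands on C1, at one end of the new double bond. Barriers from the minimum at the reactant end of the path, in electronic energy, in the gas phase, on geometries optimised at B3LYP-D3(BJ)/def2-SVP. This step's barrier reads 90.0 kcal/mol at B3LYP-D3(BJ)/def2-SVP and 86.7 kcal/mol at ωB97M-V/def2-TZVP, a move by -3.3 kcal/mol. Among the 33 steps of its class computed alike the median move is -3.3 kcal/mol; between -4.0 kcal/mol and -2.8 kcal/mol lie eight of ten: this step lies inside that span. What carries over to a next step computed alike is the barrier at B3LYP-D3(BJ)/def2-SVP plus the class's median, with an allowance of 0.7 kcal/mol, as an estimate of the barrier at ωB97M-V/def2-TZVP: eight of ten or more of the counted steps lay inside. Taken as it is, this step's barrier at B3LYP-D3(BJ)/def2-SVP misses the one at ωB97M-V/def2-TZVP by 3.3 kcal/mol; the class's median added gives a sum of 86.7 kcal/mol, 0.0 kcal/mol away: within the allowance. This step is one of the 33 steps counted.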